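`CC(=O)O[C:1]([CH:8]=[CH2:9])=[CH2:7].NC(=O)[CH:3]=[CH2:4]`

Student: My notes give several barriers for one and the same cycloaddition; what does each of them stand for?

Tutor: Let us begin with the bonds. C9-C4 forms and C7-C3 forms; these are the two new bonds between `[CH2:9]=[CH:8][C:1](=[CH2:7])OC(C)=O` and `[CH2:4]=[CH:3]C(N)=O`. Within the diene, C9-C8 drops to a single bond, C1-C7 drops to a single bond, and C8-C1 rises to a double bond. In the amide partner, C4-C3 drops to a single bond. C7 is joined to C1 and C9 to C8, so a ring closes, and the product is `CC(=O)O[C:1]1=[CH:8][CH2:9][CH2:4][C@@H:3](C(N)=O)[CH2:7]1`, a ring of six atoms that carries the acetoxy group on C1 and the amide group on C3. At the transition state the reacting atoms form a ring of six, with the diene s-cis and the approach exo.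

That is one saddle point. How high does it stand, and above what? An energy needs a convention, and ours is this: barriers are counted from the separated molecules; unless something else is named they are given in electronic energy, in the gas phase, at ωB97M-V/def2-TZVP//B3LYP-D3(BJ)/def2-SVP. With that settled, the calculation gives a barrier of 14.1 kcal/mol in electronic energy above the separated molecules at ωB97M-V/def2-TZVP//B3LYP-D3(BJ)/def2-SVP in the gas phase.

Now the starting point of the count. Two molecules that meet can form a complex ahead of the saddle point, and that complex is a zero of its own. What is the climb from there? The same saddle point then stands for a barrier of 18.8 kcal/mol in electronic energy above the complex of the two partners at ωB97M-V/def2-TZVP//B3LYP-D3(BJ)/def2-SVP in the gas phase. How far apart do the two zeros lie at the level of the geometries? There, counted from the complex of the two partners the barrier in electronic energy at B3LYP-D3(BJ)/def2-SVP in the gas phase is 5.5 kcal/mol higher than counted from the separated molecules. The depth of the complex is no sharp number here: in a double-zeta basis close partners borrow each other's basis functions, and that lowers both the complex and the transition state by a few kcal/mol against the separated molecules.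

Next, the level of theory. What do other levels make of the same structures? Side by side, on the geometries optimised at B3LYP-D3(BJ)/def2-SVP, the saddle point's and those of the minima on both sides, the barrier in electronic energy above the separated molecules in the gas phase comes to 8.5 kcal/mol at B3LYP-D3(BJ)/def2-SVP, 6.9 kcal/mol at PBE0-D3(BJ)/def2-SVP, 8.7 kcal/mol at PBE0-D3(BJ)/def2-TZVP, 15.0 kcal/mol at ωB97X-D/def2-TZVP and 14.1 kcal/mol at ωB97M-V/def2-TZVP. Each can be held against the geometry's own level. To start, set against B3LYP-D3(BJ)/def2-SVP, PBE0-D3(BJ)/def2-SVP//B3LYP-D3(BJ)/def2-SVP lowers the barrier, counted from the separated molecules, by 1.6 kcal/mol, both in electronic energy in the gas phase. With the triple-zeta basis, set against B3LYP-D3(BJ)/def2-SVP, PBE0-D3(BJ)/def2-TZVP//B3LYP-D3(BJ)/def2-SVP moves the barrier, counted from the separated molecules, by 0.2 kcal/mol, which counts as about the same, both in electronic energy in the gas phase. For the range-separated functional, set against B3LYP-D3(BJ)/def2-SVP, ωB97X-D/def2-TZVP//B3LYP-D3(BJ)/def2-SVP raises the barrier, counted from the separated molecules, by 6.5 kcal/mol, both in electronic energy in the gas phase.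

The medium comes at the end. What does a continuum around the molecules do to the number? For toluene, going from the gas phase to the SMD (solvation model based on density) continuum model of toluene at B3LYP-D3(BJ)/def2-SVP, in electronic energy, moves the barrier, counted from the separated molecules, by 0.6 kcal/mol, which counts as about the same. For acetonitrile, going from the gas phase to the SMD (solvation model based on density) continuum model of acetonitrile at B3LYP-D3(BJ)/def2-SVP, in electronic energy, raises the barrier, counted from the separated molecules, by 1.1 kcal/mol.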